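I start from the drawing: `CC[N+:7](=[CH2:1])[O-:9].CN(C)/[CH:3]=[CH:2]/C#N>>CC[N:7]1[CH2:1][C@@H:2](C#N)[C@H:3](N(C)C)[O:9]1`. C1 is a methylene end. It is double-bonded to N7, which carries a positive charge and an ethyl group. O9 sits on N7 with a negative charge. On the alkene, C3 bears the dimethylamino group and C2 bears the cyano group. As drawn, from left to right, this step is a 1,3-dipolar cycloaddition of a nitrone to an alkene. Two bonds form: C1-C2 and O9-C3. I count a ring of five atoms in the product: C1, C2, C3, O9 and N7. C1-N7 drops to a single bond. C2-C3 drops to a single bond.

Now I take up the forecast. The forecaster reasoned that the two groups polarized the alkene strongly. It reasoned that this polarization should lower the barrier relative to an unactivated alkene. The forecaster thought the enamine character would make the alkene less reactive toward C1 than a plain electron-poor alkene. The forecaster expected the ring closure to trade two pi bonds for two sigma bonds. Lost conjugation in the alkene should cost something, but the net should still be exothermic.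

How high is the climb? I fix my terms now: energies are given in electronic energy at ωB97M-V/def2-TZVP//B3LYP-D3(BJ)/def2-SVP in the gas phase and a barrier is counted from the separated molecules, unless something else is named. The calculation gives a barrier of 9.9 kcal/mol in electronic energy above the separated molecules at ωB97M-V/def2-TZVP//B3LYP-D3(BJ)/def2-SVP in the gas phase. The blind forecast of 13.0 kcal/mol for the barrier in electronic energy above the separated molecules at ωB97M-V/def2-TZVP//B3LYP-D3(BJ)/def2-SVP in the gas phase came out 3.1 kcal/mol too high.

From where do I count? The separated molecules are one zero. The complex of the two partners is another. That second zero carries a barrier of 19.1 kcal/mol in electronic energy above the complex of the two partners at ωB97M-V/def2-TZVP//B3LYP-D3(BJ)/def2-SVP in the gas phase. Next I ask how far apart the two zeros lie at the level of the geometry. Counted from the complex of the two partners the barrier in electronic energy at B3LYP-D3(BJ)/def2-SVP in the gas phase is 11.2 kcal/mol higher than counted from the separated molecules. The depth of the complex is no sharp number here: in a double-zeta basis close partners borrow each other's basis functions, and that lowers both the complex and the transition state by a few kcal/mol against the separated molecules.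

Now I keep the structures and change the method. I line the levels up: with the saddle point and the minima on both sides kept as optimised at B3LYP-D3(BJ)/def2-SVP, the barrier in electronic energy above the separated molecules in the gas phase comes to 6.4 kcal/mol at B3LYP-D3(BJ)/def2-SVP, 11.3 kcal/mol at B3LYP-D3(BJ)/def2-TZVP, 8.6 kcal/mol at M06-2X/6-311+G(d,p), 12.3 kcal/mol at ωB97X-D/def2-TZVP and 9.9 kcal/mol at ωB97M-V/def2-TZVP. I take the shifts one at a time. Going from B3LYP-D3(BJ)/def2-SVP to B3LYP-D3(BJ)/def2-TZVP//B3LYP-D3(BJ)/def2-SVP, in electronic energy in the gas phase, raises the barrier, counted from the separated molecules, by 4.9 kcal/mol. Next, going from B3LYP-D3(BJ)/def2-SVP to M06-2X/6-311+G(d,p)//B3LYP-D3(BJ)/def2-SVP, in electronic energy in the gas phase, raises the barrier, counted from the separated molecules, by 2.2 kcal/mol. Then, going from B3LYP-D3(BJ)/def2-SVP to ωB97X-D/def2-TZVP//B3LYP-D3(BJ)/def2-SVP, in electronic energy in the gas phase, raises the barrier, counted from the separated molecules, by 5.9 kcal/mol.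

Where does the step lead? The geometry's own level gives a reaction energy that comes to -8.9 kcal/mol in electronic energy between the minima at the two ends of the path at B3LYP-D3(BJ)/def2-SVP in the gas phase. The path ends with a reaction energy that comes to -17.8 kcal/mol in electronic energy between the minima at the two ends of the path at ωB97M-V/def2-TZVP//B3LYP-D3(BJ)/def2-SVP in the gas phase. The two sides show a reaction energy that comes to -28.1 kcal/mol in electronic energy between the separate, relaxed molecules of the two sides at ωB97M-V/def2-TZVP//B3LYP-D3(BJ)/def2-SVP in the gas phase. The blind forecast of -21.0 kcal/mol for the reaction energy in electronic energy between the separate, relaxed molecules of the two sides at ωB97M-V/def2-TZVP//B3LYP-D3(BJ)/def2-SVP in the gas phase came out 7.1 kcal/mol too high.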